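What barrier and what transition state does the step `CS(=O)(=O)[N:6]=[N+:9]=[N-:5].CN(C)[C:3]#[C:1]C>>CN(C)[c:3]1[n:5][n:9][n:6](S(C)(=O)=O)[c:1]1C` have?

The forecaster saw the structures, the bonds that change, the level and the medium, and it saw no number of the calculation. As drawn, from left to right, this step is a 1,3-dipolar cycloaddition of an azide to an alkyne. Partner A is `CS(=O)(=O)[N:6]=[N+:9]=[N-:5]`, which bears N5, N6 and N9, and partner B is `C[C:1]#[C:3]N(C)C`, which bears C1 and C3.

In partner A the three nitrogens form a chain: N6 carries the sulfonyl group, N9 stands in the middle with a formal positive charge, and N5 is the free end with a formal negative charge. In partner B a triple bond joins C3, which carries the dimethylamino group, to C1, which carries a methyl group. Two bonds form, N6-C1 and N5-C3. The product `C[c:1]1[c:3](N(C)C)[n:5][n:9][n:6]1S(C)(=O)=O` holds a five-membered ring. In that ring N6 is bonded to C1 and N9, N5 is bonded to C3 and N9, and C1 is bonded to C3. N6 keeps the sulfonyl group, C3 keeps the dimethylamino group and C1 keeps the methyl group.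

The forecaster reasoned that the dimethylamino group would polarize partner B. It reasoned that C1 would be the nucleophilic end and that C3 would be the electrophilic end. The forecaster thought that the sulfonyl group would drain electron density from N6 and make N5 the electrophilic end of partner A. It concluded that joining N5 to C3 would pair two electrophilic ends and should be an electronic mismatch. The forecaster argued that this orientation should be the slower of the two possible ones. The forecaster judged that the best interaction on offer should be the one between C1 and N6. It expected N6-C1 to be somewhat shorter than N5-C3 at the transition state. The forecaster reasoned that the contrast between a very electron-rich partner B and a very electron-poor partner A should ease the barrier even on this mismatched orientation. It expected an early transition state with both forming bonds still long. The forecaster pictured both partners as still close to their starting shapes at that point.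

Now the calculation, and the energies come first. The level is ωB97M-V/def2-TZVP//B3LYP-D3(BJ)/def2-SVP in the gas phase, the energies are given in free energy (harmonic, 1 atm) and a barrier is counted from the complex of the two partners, unless something else is named. For the height of the barrier, level after level on the same structures (the saddle point and the minima on both sides, from B3LYP-D3(BJ)/def2-SVP), the barrier in free energy (harmonic, 1 atm) above the complex of the two partners in the gas phase reads 26.5 kcal/mol at B3LYP-D3(BJ)/def2-SVP, 30.5 kcal/mol at M06-2X/6-311+G(d,p), 32.8 kcal/mol at M06-2X/def2-TZVP, 28.7 kcal/mol at ωB97X-D/6-311+G(d,p) and 29.7 kcal/mol at ωB97M-V/def2-TZVP. The blind forecast of 19.0 kcal/mol for the barrier in free energy (harmonic, 1 atm) above the complex of the two partners at ωB97M-V/def2-TZVP//B3LYP-D3(BJ)/def2-SVP in the gas phase turned out 10.7 kcal/mol too low. The path has a single stage. The ring closure comes with a reaction energy that comes to -56.4 kcal/mol in free energy (harmonic, 1 atm) between the minima at the two ends of the path at ωB97M-V/def2-TZVP//B3LYP-D3(BJ)/def2-SVP in the gas phase.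

How are the orbitals of the separate partners placed? Partner B has the HOMO of partner B at -5.2 eV at B3LYP-D3(BJ)/def2-SVP and the LUMO of partner B at 1.5 eV at B3LYP-D3(BJ)/def2-SVP. Partner A has the HOMO of partner A at -8.2 eV at B3LYP-D3(BJ)/def2-SVP and the LUMO of partner A at -2.1 eV at B3LYP-D3(BJ)/def2-SVP. The gap from the HOMO of partner A to the LUMO of partner B at B3LYP-D3(BJ)/def2-SVP, 9.7 eV, is larger than the gap from the HOMO of partner B to the LUMO of partner A at B3LYP-D3(BJ)/def2-SVP, 3.2 eV.

Now the transition state itself, and distance is the measure to begin with. The saddle point has N6-C1 measuring 2.22 Å at the transition state. The forecast of 2.15 Å for N6-C1 turned out 0.07 Å too short, which counts as a hit. The other new bond shows N5-C3 measuring 2.20 Å. The forecast of 2.32 Å for N5-C3 turned out 0.12 Å too long, which counts as a hit. The closed ring has N6-C1 measuring 1.37 Å at the product end of the path and N5-C3 measuring 1.37 Å.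

Bond order and charge give two further measures of the same structure. For these two quantities, the charges are IAO charges and the bond orders are of Wiberg's kind, in the IAO basis, at B3LYP-D3(BJ)/def2-SVP. The bond order of N6-C1 at the transition state, 0.26, and that of N5-C3, 0.29, are about the same. Inside the partners, the saddle point has N9-N5 with a bond order of 2.11 at the transition state and C1-C3 with a bond order of 2.35.

What passes between the two partners? Partner B has given up 0.19 e of charge at the transition state, and partner A has taken up 0.19 e of charge at the transition state. Atom by atom, the calculation has C1 with a charge of -0.14 e at the reactant end of the path and then C1 with a charge of -0.01 e at the transition state. For the nitrogen end, the calculation has N5 with a charge of -0.12 e at the reactant end of the path and then N5 with a charge of -0.15 e at the transition state.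

How far have the new bonds come at the saddle point? N6-C1 has covered 21% of the way to its product bond order, and N5-C3 has covered 22% of the way to its product bond order. N5-C3 and N6-C1 are about equally far along at the transition state. On average the two forming bonds stand at 22% of their change in bond order at the transition state. The blind forecast that the transition state would be early holds: the transition state is early.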